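What does the step `CN[CH:4]1[O:3][CH:5]1N>>CN[C:4](=[O:3])[CH2:5]N` do to its bonds, and what margin do I keep on its barrier when I meet a further step of this kind?

The bonds to be made and broken come to four: C5-H4 forms, C4-H4 breaks, C5-O3 breaks, and C4-O3 rises to a double bond. A carbon-hydrogen bond forms, a carbon-hydrogen bond breaks, a carbon-oxygen bond breaks and a carbon-oxygen single bond becomes a double bond: this step and the other members of its class, steps that start from one molecule, taken from two public data sets and computed anew, share this pattern of bonds. Membership goes by the changing bonds and by which of them share an atom, not by what else the molecule bears; the largest member has 9 non-hydrogen atoms.

Now the molecules. The reactant is an epoxide, a three-membered ring of O3, C4 and C5, with O3 as the ring's oxygen. C4 carries H4 and a methylamino group, whose nitrogen holds one hydrogen and the methyl group. C5 carries an amino group and one unnamed hydrogen of its own, and each ring carbon therefore has both O3 and a nitrogen on it. H4 is bonded to C4 in the reactant and to C5 in the product. The four changing bonds run round C4, H4, C5 and O3, each of these atoms standing in two of them. The product is an open-chain amide: the three-membered ring is gone, C4 is a carbonyl carbon bearing O3 and the methylamino group, and C5 is a methylene carbon bearing the amino group and the former H4.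

In this class one molecule passes through the saddle point; its barriers here are measured from the minimum at the reactant end of the path, at B3LYP-D3(BJ)/def2-SVP, on that level's own geometries and harmonic frequencies, the gas ideal at 1 atm, 298.15 K. From electronic to Gibbs free energy a barrier adds three changes: zero-point energy, thermal enthalpy, and entropy times minus the temperature. For this step the calculation gives 29.6 kcal/mol in electronic energy and 26.9 kcal/mol in free energy: its correction is -2.7 kcal/mol. Counted over 63 of the class's steps, the correction has a median of -4.1 kcal/mol; the middle four fifths reach from -5.7 kcal/mol to -2.8 kcal/mol; the step told here lies over that range. Taking 4.1 kcal/mol off the electronic barrier of each of these steps gave the one in free energy to within 1.6 kcal/mol in at least four cases in five: the margin to keep. The rule's answer for this step is 25.5 kcal/mol, the calculated barrier 26.9 kcal/mol; they part by 1.4 kcal/mol: inside the margin; the margin is the greater distance from the median to an end of the range, so a step past the end nearer the median may still fall inside it.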